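The ring in which the bonds change has six atoms, and it can be read off the reaction as drawn: `C[C:4](C)(/[CH:5]=[CH:6]/Br)[S:3][C:7]#[N:2]>>C[C:4](C)=[CH:5][C@@H:6](Br)[N:2]=[C:7]=[S:3]`. As drawn, from left to right, this step is a [3,3]-sigmatropic rearrangement of an allylic cyanate or thiocyanate to an isocyanate or isothiocyanate.

On the left, C4 carries two methyl groups and S3, and S3 carries the cyano group, made up of C7 and N2. C5 and C6 share the double bond, and C6 carries the bromine. Going round from N2, the atoms run C7, S3, C4, C5 and C6. The two ends of that chain, N2 and C6, are unbonded on the left and bonded on the right, so N2-C6 forms, and S3-C4 breaks. Other bonds of the ring change in the drawing as well: C4-C5 rises to a double bond, C5-C6 drops to a single bond, and C7-S3 rises to a double bond. N2-C7 is drawn triple on the left and double on the right. The bromine stays on C6, which also bears a hydrogen in the product.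

The drawing leaves three questions open. How high is the saddle point above the reactant? How far does that height depend on the level of theory, for one fixed set of structures? And where does the step end, relative to where it began?

One saddle point can be quoted as several different numbers, all correct. In what comes next, energies keep the setting, unless another is named: electronic energy, ωB97M-V/def2-TZVP//B3LYP-D3(BJ)/def2-SVP, the gas phase, with a barrier measured from the reactant at its lowest located minimum. The saddle point of this step has a 26.1 kcal/mol barrier at ωB97M-V/def2-TZVP//B3LYP-D3(BJ)/def2-SVP in the gas phase, in electronic energy, above the reactant at its lowest located minimum.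

Now the structures stay fixed and the energy evaluation alone changes. Level after level on the same structures (the saddle point and the minima on both sides, from B3LYP-D3(BJ)/def2-SVP), the barrier in electronic energy above the reactant at its lowest located minimum in the gas phase reads 16.7 kcal/mol at B3LYP-D3(BJ)/def2-SVP, 16.1 kcal/mol at B3LYP-D3(BJ)/6-31G(d), 25.4 kcal/mol at M06-2X/def2-TZVP, 25.2 kcal/mol at ωB97X-D/def2-TZVP and 26.1 kcal/mol at ωB97M-V/def2-TZVP.

Each of these figures can also be set against the value from the level that produced the geometries. The pair that shares a functional comes first. From B3LYP-D3(BJ)/def2-SVP to B3LYP-D3(BJ)/6-31G(d)//B3LYP-D3(BJ)/def2-SVP the barrier, counted from the reactant at its lowest located minimum, moves by 0.6 kcal/mol: the two values count as about the same; both barriers are in electronic energy in the gas phase. Two further comparisons stand beside it. From B3LYP-D3(BJ)/def2-SVP to M06-2X/def2-TZVP//B3LYP-D3(BJ)/def2-SVP the barrier, counted from the reactant at its lowest located minimum, rises by 8.7 kcal/mol; both barriers are in electronic energy in the gas phase. From B3LYP-D3(BJ)/def2-SVP to ωB97X-D/def2-TZVP//B3LYP-D3(BJ)/def2-SVP the barrier, counted from the reactant at its lowest located minimum, rises by 8.5 kcal/mol; both barriers are in electronic energy in the gas phase.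

That leaves the other end of the path, the minimum of the product.

The step has a reaction energy of -4.4 kcal/mol at ωB97M-V/def2-TZVP//B3LYP-D3(BJ)/def2-SVP in the gas phase, in electronic energy, between the minima at the two ends of the path. The same step has a reaction energy of -14.4 kcal/mol at B3LYP-D3(BJ)/def2-SVP in the gas phase, in electronic energy, between the minima at the two ends of the path.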